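Before we open the calculation, take the forecaster's seat. It could see the two structures, the bonds that change, the level and the medium; it could not see a single number from the calculation. You now get the same view: `Cc1ccc([C@H:8]([O:5][CH:7]=[CH2:9])[C:2]#[C:6]C)cc1>>Cc1ccc([CH:8]=[C:2]=[C:6](C)[CH2:9][CH:7]=[O:5])cc1`. Read the left side atom by atom. C8 carries one hydrogen, a benzene ring with a methyl group para to it, the ether oxygen O5 and the alkyne carbon C2. O5 leads on to C7, and C7 is double-bonded to C9, the methylene end of the vinyl group. C2 is triple-bonded to C6, and C6 bears a methyl group. Now the right side. C9-C6 forms and O5-C8 breaks. C7-O5 rises to a double bond, which gives the aldehyde, while C9-C7 drops to a single bond. C8-C2 rises to a double bond, and C2 keeps a double bond to C6, so C8, C2 and C6 make up the allene.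

As drawn, from left to right, this step is a propargyl Claisen-type [3,3]-sigmatropic rearrangement to an allene. In the computed transition state, the group on the carbon losing its bond to oxygen is pseudo-axial: seen along the breaking bond, it lies nearer than that carbon's hydrogen to the carbon beyond the oxygen; the pseudo-equatorial arrangement was not computed, so this barrier is that of the pseudo-axial arrangement alone and is not shown to be the reaction's lowest.

What would you say from the drawing alone? The forecaster reasoned that the aryl ring on C8 would delocalise any positive or radical character developing there as the carbon-oxygen bond stretched. That effect should lower the barrier relative to an unsubstituted ether. The forecaster argued that the alkyne would have to bend toward the allene geometry, and that this bending would keep the barrier from dropping too far. The forecaster concluded that the barrier should land somewhat below a typical unsubstituted case.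

And the geometry? The forecaster expected a loose transition state with both partial bonds long. It reasoned that the aryl group would let bond breaking lead bond making. O5-C8 should be stretched well beyond a normal single bond, and C9-C6 should still be quite long. The forecaster pictured one bond well on its way to breaking and the other still far from formed, and it concluded that the transition state would sit roughly midway along the path.

Now open the calculation. At the transition state the reacting atoms form a ring of six atoms, and the saddle point has a single imaginary frequency of 360i cm-1. Of the stretching of the two forming and breaking bonds in the imaginary mode, C9-C6 makes up 56%.

Begin with the bond that breaks. The starting ether has O5-C8 measuring 1.43 Å at the reactant end of the path. The optimised saddle point has O5-C8 measuring 1.96 Å at the transition state. The forecast of 2.00 Å for O5-C8 was 0.04 Å too long, which counts as a hit.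

What of the new bond? The finished product has C9-C6 measuring 1.52 Å at the product end of the path, and the saddle point carries C9-C6 measuring 2.45 Å at the transition state. The forecast of 2.30 Å for C9-C6 was 0.15 Å too short, which counts as a hit.

Lengths are one measure; how far has each bond come in electronic terms? The bond orders are of Wiberg's kind, in the IAO basis and the charges are IAO charges, at B3LYP-D3(BJ)/def2-SVP. The breaking bond shows an O5-C8 bond order of 0.38 at the transition state, and the forming bond shows a C9-C6 bond order of 0.22. O5-C8 stands at 58% of its change in bond order, and C9-C6 stands at 22% of its change in bond order. On average the two forming and breaking bonds stand at 40% of their change in bond order. The blind forecast that the transition state would be central holds: this is a central transition state. O5-C8 is further along than C9-C6 at the transition state. How many stages does the path take? The path has a single stage.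

Look next at the rest of the ring. At the saddle point you read a C7-O5 bond order of 1.38 at the transition state, a C9-C7 bond order of 1.56 and a C8-C2 bond order of 1.32. The old alkyne unit has a C2-C6 bond order of 2.46. On the oxygen, the calculation has a charge of -0.34 e on O5 at the reactant end of the path, and then a charge of -0.43 e on O5 at the transition state.

That leaves the energies. Barriers are counted from the minimum at the reactant end of the path; unless something else is named they are given in electronic energy, in the gas phase, at ωB97M-V/def2-TZVP//B3LYP-D3(BJ)/def2-SVP. The step as a whole comes with a reaction energy of -22.4 kcal/mol in electronic energy between the minima at the two ends of the path at ωB97M-V/def2-TZVP//B3LYP-D3(BJ)/def2-SVP in the gas phase. And how high is the pass on the way there? The climb comes out as a barrier of 30.3 kcal/mol in electronic energy above the minimum at the reactant end of the path at ωB97M-V/def2-TZVP//B3LYP-D3(BJ)/def2-SVP in the gas phase. The blind forecast of 27.0 kcal/mol for the barrier in electronic energy above the minimum at the reactant end of the path at ωB97M-V/def2-TZVP//B3LYP-D3(BJ)/def2-SVP in the gas phase was 3.3 kcal/mol too low.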